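`C/[N:8]=[N+:4](\C)[N-:6]C(=O)C(F)(F)F.C1COC([C:5]#[CH:2])O1`

Start with the ring of five reacting atoms at the transition state, N8, N4 and N6 from one partner and C5 and C2 from the other, and keep the whole reaction in front of you: `C/[N:8]=[N+:4](\C)[N-:6]C(=O)C(F)(F)F.C1COC([C:5]#[CH:2])O1>>C[N:8]1[N:4](C)[N:6](C(=O)C(F)(F)F)[C:5](C2OCCO2)=[CH:2]1`.

What do you see on the left? One partner, `C/[N:8]=[N+:4](\C)[N-:6]C(=O)C(F)(F)F`, is an open chain of three nitrogens. N8 carries a methyl group and is doubly bonded to N4. N4 carries the second methyl group and the formal plus charge, and it is singly bonded to N6. N6 carries the formal minus charge and a trifluoroacetyl group, attached through its carbonyl carbon. The other partner, `[CH:2]#[C:5]C1OCCO1`, is a terminal alkyne. C2 is its end carbon and bears the hydrogen; C5 is its inner carbon and bears a dioxolane ring, attached through the ring carbon that stands between the two oxygens.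

Which atoms of the chain reach the alkyne? Its two ends, N8 and N6. Which end goes where? Read the product, `C[N:8]1[CH:2]=[C:5](C2OCCO2)[N:6](C(=O)C(F)(F)F)[N:4]1C`: N8 is bonded to C2, and N6 is bonded to C5. So the methyl-bearing end of the chain takes up the hydrogen-bearing carbon, and the acylated end takes up the carbon with the dioxolane ring.

How many new bonds do you count? Two, N8-C2 and N6-C5, and they arise in the same step. Nothing is drawn as breaking. What becomes of the multiple bonds? N8-N4 drops to a single bond, and C2-C5 drops from a triple to a double bond. N4 stays bonded to N6 by a single line. Look at the formal charges as well: the plus on N4 and the minus on N6 are gone from the product, which has three neighbouring nitrogens, each with three single bonds. The methyl groups, the trifluoroacetyl group and the dioxolane ring all stay on their atoms, and C2 keeps its hydrogen.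

How high is the barrier to this one step?

Each number in a solvent rests on single points at the gas-phase geometries, in electronic energy at B3LYP-D3(BJ)/def2-SVP, and is set against the gas phase; the barrier is counted from the complex of the two partners; up to 0.5 kcal/mol counts as about the same. For this addition the calculation gives a barrier of 13.6 kcal/mol in the gas phase. With the conductor-like model, acetonitrile raises the barrier by 0.4 kcal/mol; toluene raises it by 0.2 kcal/mol: both count as about the same as in the gas phase. With SMD, acetonitrile raises the barrier by 0.5 kcal/mol; toluene raises it by 0.1 kcal/mol: both count as about the same as in the gas phase. Which of the two continuum models is used, the conductor-like one or SMD, moves the barrier by no more than 0.5 kcal/mol for either solvent. The charges are IAO charges. The labelled atoms are N8, N4 and N6 of the nitrogen chain and C2 and C5 of the alkyne, and at them N8-C2 and N6-C5 form, N8-N4 drops to a single bond and C2-C5 drops from a triple to a double bond. At the transition state the labelled atoms bear 0.26 e less charge, signs aside, than at the reactant end of the path. Of every 100 steps computed alike whose labelled atoms bear over 0.10 e less charge, signs aside, at the transition state, acetonitrile in the conductor-like model lowers the barrier in 31, leaves it about the same in 35 and raises it in 34: this step is one of the 35 with about the same barrier; in SMD acetonitrile leaves this step's barrier about the same.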